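The forecaster had the structures, the bonds that change, the level and the medium of the calculation in front of it, and it had no number of any kind. What exactly lay in front of it? The reaction as drawn is `FC(F)[C:1]([CH:5]=[C:7]=[O:9])=[O:4].C[C:3]#[C:8]C>>C[c:3]1[o:4][c:1](C(F)F)[cH:5][c:7](=[O:9])[c:8]1C`. As drawn, from left to right, this step is a [4+2] cycloaddition of an alpha-oxoketene with an alkyne to a 4H-pyran-4-one. Partner A is `[O:9]=[C:7]=[CH:5][C:1](=[O:4])C(F)F`, which bears C1, O4, C5, C7 and O9, and partner B is `C[C:3]#[C:8]C`, which bears C3 and C8.

What can be read off the drawing alone? In partner A, C1 carries a difluoromethyl group and a double bond to O4, and it is joined to C5, which starts the ketene unit of C5, C7 and O9. In partner B, C3 and C8 share a triple bond, and each of them bears a methyl group. Two bonds form: O4-C3 and C7-C8. The product is drawn as a six-membered ring with one ring oxygen. In the same step C1-C5 rises to a double bond, while O4-C1 and C5-C7 drop to single bonds and C3-C8 drops to a double bond. The drawing ends there, and it holds no distance and no energy.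

The forecaster expected a central transition state. It reasoned that C7 would be the most electrophilic site of partner A. It argued that the cumulated carbonyl and the conjugated ketone at C1 would drain C7, and that the difluoromethyl group would add to that drain. The forecaster judged that the two methyl groups would make partner B a mild electron donor toward C7. It expected C7-C8 to be the tighter of the two contacts. It reasoned that O4-C3 should stay longer, because O4 would be a soft nucleophilic end (a mistake, since a carbonyl oxygen is a hard nucleophile) and C3 would be no strong electrophile. For the barrier, the forecaster reasoned that partner B must bend and that its pi system would be held tight. It reasoned that partner A should be very reactive and that the difluoromethyl group should lower its frontier orbital.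

Now the calculation, one question at a time. How far apart are C7 and C8 at the saddle point, and how far do they still have to come? The product has a C7-C8 distance of 1.48 Å at the product end of the path, and the saddle point has a C7-C8 distance of 1.84 Å at the transition state. The forecast of 2.10 Å for C7-C8 was 0.26 Å too long. And O4 and C3? For this pair the corresponding values are an O4-C3 distance of 1.37 Å at the product end of the path and an O4-C3 distance of 2.43 Å at the transition state. The forecast of 2.60 Å for O4-C3 was 0.17 Å too long.

What has to be known next is how much bond each distance carries. By bond order is meant the Wiberg bond order in the IAO basis, by charge the IAO charge, at B3LYP-D3(BJ)/def2-SVP. The two forming bonds appear as C7-C8 with a bond order of 0.51 at the transition state and O4-C3 with a bond order of 0.10. The neighbouring ring bonds come in as C1-C5 with a bond order of 1.25, O4-C1 with a bond order of 1.62 and C5-C7 with a bond order of 1.38. Partner B contributes C3-C8 with a bond order of 2.28, and the ketene end of partner A contributes O9-C7 with a bond order of 1.82. How far have the forming bonds come on their way? C7-C8 has made 48% of its change in bond order, and O4-C3 has made 9% of its change in bond order. On average the two forming bonds stand at 29% of their change in bond order. The blind forecast that the transition state would be central does not hold: the transition state is early. As for the number of stages, the path runs in one stage.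

Energies come next. Barriers are counted from the complex of the two partners; unless something else is named they are given in free energy (harmonic, 1 M), in the gas phase, at ωB97M-V/def2-TZVP//B3LYP-D3(BJ)/def2-SVP. Which frontier levels face each other across the two partners? The pair in question is the HOMO of partner B at -6.8 eV at B3LYP-D3(BJ)/def2-SVP and the LUMO of partner A at -2.1 eV at B3LYP-D3(BJ)/def2-SVP. The gap from the HOMO of partner A to the LUMO of partner B at B3LYP-D3(BJ)/def2-SVP, 9.2 eV, is larger than the gap from the HOMO of partner B to the LUMO of partner A at B3LYP-D3(BJ)/def2-SVP, 4.7 eV. Does charge pass between the partners by the saddle point? Partner B has given up 0.35 e of charge at the transition state, and partner A has taken up 0.35 e of charge at the transition state. Where on partner B does that show? The reactant end has -0.06 e on C3 at the reactant end of the path and -0.07 e on C8. The saddle point has 0.16 e on C3 at the transition state and -0.06 e on C8.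

What does it cost to bring both partners into that shape, and what comes back from their contact? The 26.9 kcal/mol of electronic energy to distort partner A, the 13.5 kcal/mol of electronic energy to distort partner B and the electronic interaction energy of -28.0 kcal/mol between them add up to the barrier of 12.4 kcal/mol in electronic energy above the separated molecules at B3LYP-D3(BJ)/def2-SVP in the gas phase. The step as a whole carries a -42.3 kcal/mol reaction energy in free energy (harmonic, 1 M) between the minima at the two ends of the path at ωB97M-V/def2-TZVP//B3LYP-D3(BJ)/def2-SVP in the gas phase. How high, then, is the climb from the complex of the two partners? The step faces a barrier in free energy (harmonic, 1 M) above the complex of the two partners at ωB97M-V/def2-TZVP//B3LYP-D3(BJ)/def2-SVP in the gas phase that comes to 27.9 kcal/mol. The blind forecast of 22.0 kcal/mol for the barrier in free energy (harmonic, 1 M) above the complex of the two partners at ωB97M-V/def2-TZVP//B3LYP-D3(BJ)/def2-SVP in the gas phase was 5.9 kcal/mol too low.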